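In `CC(C)/[C:3](C)=[S+:6]/[O-:2].C[C:8]#[C:9]Br>>CC(C)[C@@:3]1(C)[S:6][O:2][C:9](Br)=[C:8]1C`, the bonds to be made are C3-C8 and O2-C9, while C3-S6 drops to a single bond and C8-C9 drops to a double bond. As drawn, from left to right, this step is a 1,3-dipolar cycloaddition of a sulfine (a thiocarbonyl oxide) to an alkyne. This sulfine has two forms, and this step starts from the one with the larger group on carbon across from the oxygen; its barrier and reaction energy count from that form alone. The sulfine `C/[C:3](=[S+:6]\[O-:2])C(C)C` has a chain of three atoms, C3, S6 and O2: C3 is double-bonded to S6, which bears a formal positive charge, and O2, singly bonded to S6, bears a formal negative charge. C3 carries a methyl group and an isopropyl group. The alkyne `C[C:8]#[C:9]Br` has a triple bond between C8 and C9, with a methyl group on C8 and a bromine atom on C9. In the product `C[C:8]1=[C:9](Br)[O:2][S:6][C@:3]1(C)C(C)C`, both formal charges are gone, and C3, C8, C9, O2 and S6 make up a five-membered ring. C3 there bears four different substituents, namely methyl, isopropyl, S6 and C8, and is drawn as a stereocentre of defined configuration. C9 bears both bromine and O2. Every structure stays as optimised in the gas phase; a solvent model changes the energy alone; every barrier here is an electronic energy at B3LYP-D3(BJ)/def2-SVP; barriers are heights above the separated molecules. This step's barrier is 17.6 kcal/mol in the gas phase and 18.8 kcal/mol in a conductor-like polarizable continuum model of toluene; that makes a shift of +1.2 kcal/mol. Taking the 695 counted steps of the class together, the shifts centre on a median of +1.7 kcal/mol, with eight of ten inside +0.9 kcal/mol to +2.3 kcal/mol; this step is one of the counted; it lies within that span. Where a further step of this class comes in, add 1.7 kcal/mol to its barrier in the gas phase to estimate the one in the conductor-like model of toluene, in most cases within 0.8 kcal/mol (so far does the span reach from its median); what the margin covers is the shift's spread among the counted steps, not a model's error. Carried out on this step, the rule gives 17.6 kcal/mol plus 1.7 kcal/mol, that is 19.3 kcal/mol; the barrier computed in the conductor-like model of toluene is 18.8 kcal/mol, and that leaves 0.5 kcal/mol, inside the margin; with nothing added the gap would be 1.2 kcal/mol.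

How often such an estimate holds was counted on some computed cases of the class; for further cases it may hold less often.

The def2-SVP basis is too small for the bonds of oxidised sulfur. This step's gas-phase barrier is better taken from ωB97M-V/def2-TZVP, which on the same geometries gives 27.3 kcal/mol.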